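`CC(=O)O/C(C)=[C:6]1/[CH2:2][C:5](=O)[O:4]1>>CC(=O)OC(C)=[C:6]=[CH2:2].O=[C:5]=[O:4]` and `C/C(OC(C)C)=[C:6]1\[CH2:2][C:5](=O)[O:4]1>>CC(OC(C)C)=[C:6]=[CH2:2].O=[C:5]=[O:4]`.

The pair shown is made of two reactions of a single class: each time, from left to right as drawn, a loss of carbon dioxide from a 4-alkylidene beta-lactone to an allene.

Same in both: one molecule with a four-membered ring stands on the left-hand side, two molecules, an allene and carbon dioxide, on the right-hand side. The ring runs O4, C5, C2, C6 and back to O4. C5 carries the carbonyl oxygen, C2 is the methylene, and C6 is double-bonded to a carbon outside the ring. C2-C5 and O4-C6 break, which opens the ring. C2-C6 rises to a double bond, and so does C5-O4. C2 becomes the methylene end of the allene and C6 its middle carbon, while C5 and O4 end up in carbon dioxide, with the old carbonyl oxygen as its other oxygen. The one changed group is the substituent joined through oxygen to the carbon outside the ring: an acetoxy group in the acetoxy member, an isopropoxy group in the isopropoxy member. On the left-hand side it sits on that carbon next to C6, off the ring. On the right-hand side it sits on the same carbon, now the allene end next to C6.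

Either member's reaction energy is a difference between the separate, relaxed molecules of the two sides: right-hand side less left-hand side; neither the kind of energy nor the medium changes: each number is an electronic reaction energy in the gas phase; a difference of 1.0 kcal/mol or less is too close to call; above that, the lower reaction energy is the more negative or less positive one; the four numbers rest on the structures optimised at B3LYP-D3(BJ)/def2-SVP.

For the reaction energy at B3LYP-D3(BJ)/def2-SVP the calculation returns 1.2 kcal/mol for the acetoxy member and -0.1 kcal/mol for the isopropoxy member, so that the isopropoxy member lies 1.3 kcal/mol lower.

At ωB97M-V/def2-TZVP the reaction energy of the acetoxy member is 2.0 kcal/mol and that of the isopropoxy member -0.3 kcal/mol: a difference of 2.3 kcal/mol, and the isopropoxy member lies lower.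

The difference, the isopropoxy member's reaction energy less the acetoxy member's, is itself a reaction energy: that of a formal exchange, the isopropoxy member's reaction run forwards and the acetoxy member's run backwards.

From B3LYP-D3(BJ)/def2-SVP to ωB97M-V/def2-TZVP, +0.8 kcal/mol is the shift of the acetoxy member's reaction energy and -0.2 kcal/mol that of the isopropoxy member's; the difference between the two changes by 1.0 kcal/mol, from -1.3 kcal/mol to -2.3 kcal/mol.

From 50 reactions of this class 59 pairs were formed and counted: the median sizes are 0.3 kcal/mol for the shift of a reaction energy and 0.4 kcal/mol for the change of a difference; in eight pairs out of ten the change stays at 1.0 kcal/mol or less; a lower member can be named at B3LYP-D3(BJ)/def2-SVP in 34 pairs: at ωB97M-V/def2-TZVP the same member is lower in 30, the other in none, and the call is too close in 4; this pair was itself counted for the class.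

Looking ahead to the next pair of this class, the difference at ωB97M-V/def2-TZVP can be put equal to the one at B3LYP-D3(BJ)/def2-SVP, a rule that is off by 1.0 kcal/mol or less eight times out of ten; in 30 of the 34 ranked pairs the lower member stays the same; here the difference is no steadier than a single reaction energy, whose median shift is 0.3 kcal/mol against 0.4 kcal/mol; what is measured is the change of level, not the error of either level.

In this pair the difference changes by 1.0 kcal/mol, within the rule's 1.0 kcal/mol; at B3LYP-D3(BJ)/def2-SVP as at ωB97M-V/def2-TZVP, the lower reaction energy belongs to the isopropoxy member.

How often such an estimate holds was counted on some computed cases of the class; for further cases it may hold less often.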